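A: Two bonds have to break in `C[C@@:3]12[C@@H]([N+](=O)[O-])C[C@@H:5]([CH:4]=[N:6]1)[N:7]=[N:9]2>>C[C:3]1=[N:6][CH:4]=[CH:5]C[C@@H]1[N+](=O)[O-].[N:7]#[N:9]`: C3-N9 and N7-C5. No bond forms as drawn.

B: What do those two breaks leave behind?

A: N7 and N9 leave as `N#N`, and the rest stays a single six-membered ring, `C[C:3]1=[N:6][CH:4]=[CH:5]C[C@@H]1[N+](=O)[O-]`, with the methyl group on C3 and the nitro group on the ring carbon beside it.

B: And the bonds that stay in place?

A: C3-N6 rises to a double bond, C5-C4 rises to a double bond, and C4-N6 drops to a single bond. N9-N7 ends as the triple bond of the departing molecule. As drawn, from left to right, this step is a retro-Diels-Alder loss of dinitrogen from the bicyclic adduct of an azine and an alkene.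

B: How high is the saddle point of this step? And does one number answer that, once the kind of energy changes?

A: One convention comes first: barriers are counted from the reactant at its lowest located minimum; unless something else is named they are given in electronic energy, in the gas phase, at ωB97M-V/def2-TZVP//B3LYP-D3(BJ)/def2-SVP. On that footing the step has a 9.9 kcal/mol barrier in electronic energy above the reactant at its lowest located minimum at ωB97M-V/def2-TZVP//B3LYP-D3(BJ)/def2-SVP in the gas phase.

B: Which term comes next to the bare electronic energy?

A: Zero-point energy is the vibrational energy that a molecule keeps even in its lowest vibrational state. Including it, the step has an 8.1 kcal/mol barrier in electronic energy with zero-point energy above the reactant at its lowest located minimum at ωB97M-V/def2-TZVP//B3LYP-D3(BJ)/def2-SVP in the gas phase.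

B: How large is that shift on its own?

A: Going from electronic energy to electronic energy with zero-point energy at B3LYP-D3(BJ)/def2-SVP in the gas phase lowers the barrier, counted from the reactant at its lowest located minimum, by 1.8 kcal/mol.

B: And enthalpy?

A: In enthalpy the calculation arrives at an 8.4 kcal/mol barrier in enthalpy above the reactant at its lowest located minimum at ωB97M-V/def2-TZVP//B3LYP-D3(BJ)/def2-SVP in the gas phase. Going from electronic energy to enthalpy at B3LYP-D3(BJ)/def2-SVP in the gas phase lowers the barrier, counted from the reactant at its lowest located minimum, by 1.5 kcal/mol.

B: Now free energy, with its two treatments of the low modes.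

A: The harmonic treatment brings a 7.7 kcal/mol barrier in free energy (harmonic, 1 atm) above the reactant at its lowest located minimum at ωB97M-V/def2-TZVP//B3LYP-D3(BJ)/def2-SVP in the gas phase. With the low modes after Grimme the step shows a 7.8 kcal/mol barrier in free energy (low modes after Grimme, 1 atm) above the reactant at its lowest located minimum at ωB97M-V/def2-TZVP//B3LYP-D3(BJ)/def2-SVP in the gas phase.

B: What does the standard state do to those two?

A: At the molar standard state the harmonic treatment brings a 7.7 kcal/mol barrier in free energy (harmonic, 1 M) above the reactant at its lowest located minimum at ωB97M-V/def2-TZVP//B3LYP-D3(BJ)/def2-SVP in the gas phase. The Grimme treatment there brings a 7.8 kcal/mol barrier in free energy (low modes after Grimme, 1 M) above the reactant at its lowest located minimum at ωB97M-V/def2-TZVP//B3LYP-D3(BJ)/def2-SVP in the gas phase.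

B: Where does the step lead?

A: The path has a reaction energy in electronic energy between the minima at the two ends of the path at B3LYP-D3(BJ)/def2-SVP in the gas phase that comes to -36.0 kcal/mol. It has a reaction energy in electronic energy between the minima at the two ends of the path at ωB97M-V/def2-TZVP//B3LYP-D3(BJ)/def2-SVP in the gas phase that comes to -37.4 kcal/mol.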